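`COC(=O)c1ccc([C@H:3]([CH3:6])[O:8][C:4](C)=[O:7])cc1>>COC(=O)c1ccc([CH:3]=[CH2:6])cc1.C[C:4](=[O:8])[OH:7]`

`Cc1ccc([C@@H:3]([O:8][C:4](C)=[O:7])[CH3:6])cc1>>C[C:4]([OH:7])=[O:8].Cc1ccc([CH:3]=[CH2:6])cc1`

As drawn, from left to right, either reaction is an ester pyrolysis (syn elimination of an acid from a carboxylic or carbonic ester).

The single change between the two structures lies in the aryl group on C3: the 4-(methoxycarbonyl)phenyl member has a methoxycarbonyl group para to C3 on the benzene ring, and the 4-methylphenyl member has a methyl group in that position. This aryl group is bonded directly to C3, a reacting atom. The substituent that differs stands on the para ring carbon, outside the set of reacting atoms, and none of its own bonds changes. Everything else in the two reactants is the same. Each is the acetate ester of a secondary benzylic alcohol. C3 bears one hydrogen, the aryl group, the methyl carbon C6 and the ester oxygen O8. O8 is bonded to the acyl carbon C4, which also carries the carbonyl oxygen O7 and a methyl group. In both members, H6-O7 forms, H6-C6 breaks and C3-O8 breaks. C6-C3 rises to a double bond, O8-C4 rises to a double bond, and C4-O7 drops to a single bond. The reacting atoms H6, C6, C3, O8, C4 and O7 form a ring of six atoms at the transition state. Each reaction gives acetic acid, in which O7 carries the former H6 and O8 is the carbonyl oxygen, and a para-substituted styrene whose vinyl group consists of C3 and C6.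

The geometries come from the gas phase for both media; both members' barriers are counted from the reactant at its lowest located minimum; no lower barrier is named where the two lie within 1.0 kcal/mol; all barriers here are electronic energies from one level, B3LYP-D3(BJ)/def2-SVP.

In the gas phase the calculation gives 43.9 kcal/mol for the 4-(methoxycarbonyl)phenyl member and 42.3 kcal/mol for the 4-methylphenyl member; the 4-methylphenyl member's is the lower by 1.6 kcal/mol.

In a conductor-like polarizable continuum model of acetonitrile, the 4-(methoxycarbonyl)phenyl member has a barrier of 43.3 kcal/mol and the 4-methylphenyl member one of 40.7 kcal/mol: the 4-methylphenyl member has the lower barrier, by 2.6 kcal/mol.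

Between the gas phase and the conductor-like model of acetonitrile the two barriers move by -0.6 kcal/mol (the 4-(methoxycarbonyl)phenyl member) and -1.6 kcal/mol (the 4-methylphenyl member): the gap (the 4-methylphenyl member's barrier less the 4-(methoxycarbonyl)phenyl member's) goes from -1.6 kcal/mol to -2.6 kcal/mol and so moves by 1.0 kcal/mol.

With 195 pairs of 216 reactions of this class counted, by size, the median move is 0.6 kcal/mol for a barrier and 0.6 kcal/mol for a gap, and eight gaps of ten move by 1.4 kcal/mol or less; among the 136 pairs with a called gap in the gas phase the order is the same in the conductor-like model of acetonitrile for 129, the other way round for none and too close to call for 7; the count takes in this pair too.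

Turning to a further pair of the class, carry the gap over from the gas phase to the conductor-like model of acetonitrile unchanged and allow 1.4 kcal/mol, which covers eight cases of ten; a single barrier moves no further here than a gap: 0.6 kcal/mol in the median against 0.6 kcal/mol; what is counted is what the change of medium does to a pair's gap, not the error of the continuum model.

Worked on this pair: a move of 1.0 kcal/mol, within the allowance of 1.4 kcal/mol; and the order stands: the lower barrier is the 4-methylphenyl member's in the gas phase and in the conductor-like model of acetonitrile.

How often such an estimate holds was counted on some computed cases of the class; for further cases it may hold less often.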